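The first thought on seeing `C[C:4]([CH:6]=[CH2:7])=[CH2:8].C[CH:5]=[S:2]>>C[C:4]1=[CH:6][CH2:7][S:2][C@@H:5](C)[CH2:8]1` goes to the carbon-sulfur double bond of the smaller molecule. The step drawn here, read from left to right, is a hetero-Diels-Alder reaction of a diene with a thiocarbonyl compound. Partner A is `[CH2:7]=[CH:6][C:4](=[CH2:8])C`, which bears C4, C6, C7 and C8, and partner B is `C[CH:5]=[S:2]`, which bears S2 and C5. C8 and C5 become joined, and so do C7 and S2, so a ring of six atoms closes in the product. In the same step C5-S2 drops to a single bond, C6-C7 and C8-C4 each drop to a single bond, and C4-C6 rises to a double bond. One methyl group stands on C4 and another on C5.

The forecaster judged the carbon-sulfur bond to be weak and polarizable, with a low-lying empty orbital. Partner B should therefore be exceptionally reactive, and its barrier should sit much lower than that of an ordinary carbonyl or alkene. The methyl group on C4 should add a mild push, while the methyl group on C5 should slightly retard the approach. The forecaster thought that the free-energy barrier would consist largely of the entropic cost of bringing two molecules together. Both forming bonds were expected to be long at the transition state. The forecaster reasoned that soft, polarizable sulfur would reach C7 at long range. C8-C5 was expected to remain long as well. The forecaster concluded that a reactive partner and a strongly exothermic step should place the transition state early on the path. Both new bonds should then stand distant from their final lengths.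

The computed path begins the answer: the path runs in one stage. The finished ring has C8-C5 at 1.54 Å at the product end of the path, and the saddle point has C8-C5 at 2.28 Å at the transition state. The forecast of 2.30 Å for C8-C5 is 0.02 Å longer than the calculated value and counts as a hit. On the sulfur side of the ring the product structure has C7-S2 at 1.85 Å at the product end of the path, against C7-S2 at 2.54 Å at the transition state. The forecast of 2.60 Å for C7-S2 is 0.06 Å longer than the calculated value and counts as a hit.

Lengths are one measure of progress, and the bond orders are another. Bond orders are Wiberg bond orders in the IAO basis and charges are IAO charges, at B3LYP-D3(BJ)/def2-SVP. The bond order of C8-C5 at the transition state, 0.34, and that of C7-S2, 0.31, are about the same. The bonds of the starting molecules appear at the saddle point with a bond order of 1.55 for C5-S2 at the transition state, a bond order of 1.59 for C6-C7 and a bond order of 1.53 for C8-C4. The central bond of the diene chain has a bond order of 1.28 for C4-C6. C8-C5 has covered 33% of the way to its product bond order, and C7-S2 has covered 31% of the way to its product bond order. The two forming bonds have made 32% of their change in bond order on average. As to where the transition state lies on the path, the blind forecast that the transition state would be early holds: this is an early transition state.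

The frontier orbitals come next. Partner A offers the HOMO of partner A at -6.4 eV at B3LYP-D3(BJ)/def2-SVP and the LUMO of partner A at -0.7 eV at B3LYP-D3(BJ)/def2-SVP. Partner B offers the HOMO of partner B at -6.0 eV at B3LYP-D3(BJ)/def2-SVP and the LUMO of partner B at -2.1 eV at B3LYP-D3(BJ)/def2-SVP. The gap from the HOMO of partner A to the LUMO of partner B at B3LYP-D3(BJ)/def2-SVP, 4.3 eV, is smaller than the gap from the HOMO of partner B to the LUMO of partner A at B3LYP-D3(BJ)/def2-SVP, 5.3 eV. In the flow of charge between the two molecules, partner A has given up 0.13 e of charge at the transition state, and partner B has taken up 0.13 e of charge at the transition state.

What remains is the cost of reaching this structure. Barriers are counted from the separated molecules; unless something else is named they are given in free energy (low modes after Grimme, 1 M), in the gas phase, at ωB97M-V/def2-TZVP//B3LYP-D3(BJ)/def2-SVP. Each partner must first be distorted into its saddle-point shape, and the electronic distortion energy of partner A at B3LYP-D3(BJ)/def2-SVP in the gas phase, 13.9 kcal/mol, is larger than that of partner B, 6.2 kcal/mol. The 13.9 kcal/mol of electronic energy to distort partner A, the 6.2 kcal/mol of electronic energy to distort partner B and the electronic interaction energy of -15.0 kcal/mol between them add up to the barrier of 5.1 kcal/mol in electronic energy above the separated molecules at B3LYP-D3(BJ)/def2-SVP in the gas phase. The step as a whole has a reaction energy of -27.6 kcal/mol in free energy (low modes after Grimme, 1 M) between the separate, relaxed molecules of the two sides at ωB97M-V/def2-TZVP//B3LYP-D3(BJ)/def2-SVP in the gas phase. The climb to the saddle point comes out as a 23.7 kcal/mol barrier in free energy (low modes after Grimme, 1 M) above the separated molecules at ωB97M-V/def2-TZVP//B3LYP-D3(BJ)/def2-SVP in the gas phase. The blind forecast of 16.0 kcal/mol for the barrier in free energy (low modes after Grimme, 1 M) above the separated molecules at ωB97M-V/def2-TZVP//B3LYP-D3(BJ)/def2-SVP in the gas phase lies 7.7 kcal/mol under the calculated value.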